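In `CC[CH:2](CC)[CH2:5][N+:7](C)(C)[O-:1]>>CC[C:2](CC)=[CH2:5].C[N:7](C)[OH:1]`, C2 carries two ethyl groups and the hydrogen H2. Its neighbour C5 is a methylene carbon bonded to N7, and N7 bears two methyl groups and the oxygen O1, with a formal positive charge on nitrogen and a formal negative charge on oxygen. As drawn, from left to right, this step is a Cope elimination. H2-O1 forms, H2-C2 and C5-N7 break, and C2-C5 rises to a double bond.

The forecaster reasoned that the oxide oxygen would be a strong internal base. It reasoned that the positive charge on nitrogen would weaken the carbon-nitrogen bond. The forecaster expected the unsolvated oxygen in the gas phase to be a still stronger base. The forecaster judged that the alkyl substitution at C2 would help slightly. For the overall energy, the forecaster reasoned that losing the charge separation would be favourable in the gas phase. It expected a strong oxygen-hydrogen bond and a carbon-carbon pi bond to form in exchange for a carbon-hydrogen bond and a carbon-nitrogen single bond. It concluded that this balance would make the step run downhill.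

A height for the climb needs a convention: unless something else is named, barriers are counted from the reactant at its lowest located minimum and given in electronic energy, in the gas phase, at ωB97M-V/def2-TZVP//B3LYP-D3(BJ)/def2-SVP. Counted that way, the saddle point stands at a barrier of 28.0 kcal/mol in electronic energy above the reactant at its lowest located minimum at ωB97M-V/def2-TZVP//B3LYP-D3(BJ)/def2-SVP in the gas phase. The blind forecast of 29.0 kcal/mol for the barrier in electronic energy above the reactant at its lowest located minimum at ωB97M-V/def2-TZVP//B3LYP-D3(BJ)/def2-SVP in the gas phase was 1.0 kcal/mol too high, which counts as a hit.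

Zero-point energy comes next, and with it the saddle point stands at a barrier of 23.3 kcal/mol in electronic energy with zero-point energy above the reactant at its lowest located minimum at ωB97M-V/def2-TZVP//B3LYP-D3(BJ)/def2-SVP in the gas phase. The enthalpy picture has a barrier of 23.5 kcal/mol in enthalpy above the reactant at its lowest located minimum at ωB97M-V/def2-TZVP//B3LYP-D3(BJ)/def2-SVP in the gas phase. Free energy brings a barrier of 22.7 kcal/mol in free energy (harmonic, 1 atm) above the reactant at its lowest located minimum at ωB97M-V/def2-TZVP//B3LYP-D3(BJ)/def2-SVP in the gas phase. The treatment of low modes after Grimme places each vibration's entropy between that of a harmonic oscillator and that of a free rotor, the closer to the rotor the softer the vibration, while zero-point energy and enthalpy stay harmonic. That treatment gives a barrier of 23.0 kcal/mol in free energy (low modes after Grimme, 1 atm) above the reactant at its lowest located minimum at ωB97M-V/def2-TZVP//B3LYP-D3(BJ)/def2-SVP in the gas phase. Changing the standard state gives a barrier of 22.7 kcal/mol in free energy (harmonic, 1 M) above the reactant at its lowest located minimum at ωB97M-V/def2-TZVP//B3LYP-D3(BJ)/def2-SVP in the gas phase. With the softened modes, the same change gives a barrier of 23.0 kcal/mol in free energy (low modes after Grimme, 1 M) above the reactant at its lowest located minimum at ωB97M-V/def2-TZVP//B3LYP-D3(BJ)/def2-SVP in the gas phase.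

The geometries can then be kept while the method changes. Level after level on the same structures (the saddle point and the minima on both sides, from B3LYP-D3(BJ)/def2-SVP), the barrier in electronic energy above the reactant at its lowest located minimum in the gas phase reads 18.5 kcal/mol at B3LYP-D3(BJ)/def2-SVP, 22.1 kcal/mol at B3LYP-D3(BJ)/6-31G(d), 28.9 kcal/mol at M06-2X/def2-TZVP, 19.6 kcal/mol at PBE0-D3(BJ)/def2-SVP and 28.0 kcal/mol at ωB97M-V/def2-TZVP. Each single-point level can be set against the level of the geometries. From B3LYP-D3(BJ)/def2-SVP to B3LYP-D3(BJ)/6-31G(d)//B3LYP-D3(BJ)/def2-SVP the barrier, counted from the reactant at its lowest located minimum, rises by 3.6 kcal/mol; both barriers are in electronic energy in the gas phase. For the next functional, from B3LYP-D3(BJ)/def2-SVP to M06-2X/def2-TZVP//B3LYP-D3(BJ)/def2-SVP the barrier, counted from the reactant at its lowest located minimum, rises by 10.4 kcal/mol; both barriers are in electronic energy in the gas phase. For the last of these comparisons, from B3LYP-D3(BJ)/def2-SVP to PBE0-D3(BJ)/def2-SVP//B3LYP-D3(BJ)/def2-SVP the barrier, counted from the reactant at its lowest located minimum, rises by 1.1 kcal/mol; both barriers are in electronic energy in the gas phase.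

Two solvents remain, each in two continuum models. The barrier, counted from the reactant at its lowest located minimum, rises by 5.6 kcal/mol on the way from the gas phase into a conductor-like polarizable continuum model of acetonitrile, at B3LYP-D3(BJ)/def2-SVP, in electronic energy, and the barrier, counted from the reactant at its lowest located minimum, rises by 4.4 kcal/mol on the way from the gas phase into the SMD (solvation model based on density) continuum model of acetonitrile, at B3LYP-D3(BJ)/def2-SVP, in electronic energy. The barrier, counted from the reactant at its lowest located minimum, rises by 3.0 kcal/mol on the way from the gas phase into a conductor-like polarizable continuum model of toluene, at B3LYP-D3(BJ)/def2-SVP, in electronic energy, and the barrier, counted from the reactant at its lowest located minimum, rises by 1.8 kcal/mol on the way from the gas phase into the SMD (solvation model based on density) continuum model of toluene, at B3LYP-D3(BJ)/def2-SVP, in electronic energy.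

The step leads to the products. It shows a reaction energy of -3.1 kcal/mol in electronic energy between the minima at the two ends of the path at ωB97M-V/def2-TZVP//B3LYP-D3(BJ)/def2-SVP in the gas phase. It also has a reaction energy of -6.6 kcal/mol in electronic energy between the minima at the two ends of the path at B3LYP-D3(BJ)/def2-SVP in the gas phase. The calculation adds a reaction energy of 3.7 kcal/mol in electronic energy between the separate, relaxed molecules of the two sides at ωB97M-V/def2-TZVP//B3LYP-D3(BJ)/def2-SVP in the gas phase. The blind forecast of -10.0 kcal/mol for the reaction energy in electronic energy between the separate, relaxed molecules of the two sides at ωB97M-V/def2-TZVP//B3LYP-D3(BJ)/def2-SVP in the gas phase was 13.7 kcal/mol too low.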